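A methyl group sits on one nitrogen, a cyano group on the other, and a single carbon lies between them: `C/[N:7]=[CH:4]/[NH:3][C:5]#N>>[H]/[N:3]=[CH:4]/[N:7](C)[C:5]#N`. What changes in this step is this: a carbon-nitrogen bond forms, a carbon-nitrogen bond breaks, a carbon-nitrogen single bond becomes a double bond and a carbon-nitrogen double bond becomes a single bond; the class of this step holds steps that start from one molecule, taken from a public data set and computed anew, that share one pattern of such changes with it. In the steps of one class the same bonds change and the same ones share an atom; the members have at most 9 non-hydrogen atoms. The reactant is an open chain in which C4, bearing one hydrogen, links two nitrogens. N7 holds the methyl group and has a double bond to C4. N3 holds a hydrogen and the cyano group, attached through its carbon C5, and has a single bond to C4. N7 stands two bonds away from N3, through C4, and one molecule supplies both nitrogens: nothing enters and nothing leaves, and the product is an isomer of the reactant. C5 is the atom that changes partner between the two nitrogens. N7-C5 forms and N3-C5 breaks in the same step. N3-C4 rises to a double bond, and C4-N7 drops to a single bond. At the saddle point the reacting atoms N3, C4, N7 and C5 form a ring of four atoms. In the product, N7 bears three carbons, each through a single bond: the methyl carbon, C4 and the cyano carbon C5. N3 now bears a hydrogen as its one substituent. The two barriers told here count from the minimum at the reactant end of the path; in this class one molecule passes through the saddle point; all at B3LYP-D3(BJ)/def2-SVP in the gas phase, the geometries and harmonic frequencies too. Zero-point energy is what a molecule's vibrations keep at absolute zero; a barrier takes in its change from starting point to saddle point. A correction of -1.3 kcal/mol leads from this step's barrier of 45.0 kcal/mol in electronic energy to 43.7 kcal/mol with zero-point energy. Counted over 76 of the class's steps, the correction has a median of -2.2 kcal/mol; the middle four fifths reach from -3.1 kcal/mol to -1.5 kcal/mol; the step told here lies over that range. To estimate a further step of this class, take 2.2 kcal/mol off its electronic barrier and expect to be within 0.9 kcal/mol, as for at least four in five counted steps. On this step the rule predicts 42.8 kcal/mol, the calculation finds 43.7 kcal/mol, 0.9 kcal/mol away, inside the margin; the margin is the greater distance from the median to an end of the range, so a step past the end nearer the median may still fall inside it.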